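`C[Si](C)(C)[N:3]=[N+:9]=[N-:8].c1cc([C:1]#[CH:6])co1`

All right, let us start with what is on the board. A trimethylsilyl group sits on N3, one terminal nitrogen of the azide chain; N9 stands in the middle of that chain, and N8 sits at the other end, bearing no group at all. On the alkyne, C1 carries a furan ring through one of its ring carbons, and C6 is the terminal carbon, carrying a single hydrogen. Each reacting atom thus has its own neighbour: silicon on N3, the furan ring on C1, hydrogen on C6, and nothing on N8. Here is the whole step as drawn: `C[Si](C)(C)[N:3]=[N+:9]=[N-:8].c1cc([C:1]#[CH:6])co1>>C[Si](C)(C)[n:3]1[n:9][n:8][c:1](-c2ccoc2)[cH:6]1`.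

As drawn, from left to right, this step is a 1,3-dipolar cycloaddition of an azide to an alkyne.

Reading the drawing, we see that two bonds form, N3-C6 and N8-C1. The silicon-bearing nitrogen ends up on the hydrogen-bearing carbon, and the furan-bearing carbon ends up on the bare nitrogen. The new ring has five members, three nitrogens and two carbons, and it keeps the silyl group and the furan ring as substituents.

Now we can put our questions. How high does the saddle point stand above the two starting molecules? Does that figure stay put when we keep the geometries and change the level? And where does the step end?

The level is ωB97M-V/def2-TZVP//B3LYP-D3(BJ)/def2-SVP in the gas phase, the energies are given in electronic energy and a barrier is counted from the separated molecules, unless something else is named. For our saddle point, the calculation gives a 22.3 kcal/mol barrier at ωB97M-V/def2-TZVP//B3LYP-D3(BJ)/def2-SVP in the gas phase, in electronic energy, above the separated molecules.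

Now we hold the structures still and evaluate the energy anew. With the saddle point and the minima on both sides kept as optimised at B3LYP-D3(BJ)/def2-SVP, the barrier in electronic energy above the separated molecules in the gas phase comes to 16.9 kcal/mol at B3LYP-D3(BJ)/def2-SVP, 20.9 kcal/mol at B3LYP-D3(BJ)/def2-TZVP, 16.8 kcal/mol at PBE0-D3(BJ)/def2-SVP, 20.9 kcal/mol at ωB97X-D/def2-SVP and 22.3 kcal/mol at ωB97M-V/def2-TZVP.

Each of these can be set beside the level that produced the geometries, one comparison at a time. Set against B3LYP-D3(BJ)/def2-SVP, B3LYP-D3(BJ)/def2-TZVP//B3LYP-D3(BJ)/def2-SVP raises the barrier, counted from the separated molecules, by 4.0 kcal/mol; both barriers are in electronic energy in the gas phase. Next, set against B3LYP-D3(BJ)/def2-SVP, PBE0-D3(BJ)/def2-SVP//B3LYP-D3(BJ)/def2-SVP moves the barrier, counted from the separated molecules, by 0.1 kcal/mol: the two values count as about the same; both barriers are in electronic energy in the gas phase. Finally, set against B3LYP-D3(BJ)/def2-SVP, ωB97X-D/def2-SVP//B3LYP-D3(BJ)/def2-SVP raises the barrier, counted from the separated molecules, by 4.0 kcal/mol; both barriers are in electronic energy in the gas phase.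

Now the other end of the path. The path ends with a reaction energy of -60.2 kcal/mol at B3LYP-D3(BJ)/def2-SVP in the gas phase, in electronic energy, between the minima at the two ends of the path. We close with a reaction energy of -62.8 kcal/mol at ωB97M-V/def2-TZVP//B3LYP-D3(BJ)/def2-SVP in the gas phase, in electronic energy, between the minima at the two ends of the path.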